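`COC(=O)[c:2]1[cH:1][cH:9]oc(=O)[cH:7]1.CC(=O)[C:6]#[CH:8]`

How high is the barrier when this pyrone meets this alkyne, and what happens at its atoms?

Let us take it from the drawing, where a methyl ester group sits on C2 and an acetyl group sits on C6: `COC(=O)[c:2]1[cH:1][cH:9]oc(=O)[cH:7]1.CC(=O)[C:6]#[CH:8]>>COC(=O)[C:2]1=[CH:1][C@@H:9]2OC(=O)[C@H:7]1[CH:8]=[C:6]2C(C)=O`. The step drawn here, read from left to right, is a Diels-Alder reaction of a 2-pyrone with an alkyne.

The pyrone `COC(=O)[c:2]1[cH:1][cH:9]oc(=O)[cH:7]1` is a ring of six atoms, five carbons and one oxygen. C2 carries the ester group and is bonded to C1 and C7. C1 carries a hydrogen and is bonded to C9. C9 carries a hydrogen and is bonded to the ring oxygen. That oxygen is bonded to the ring carbonyl carbon, which is bonded to C7, and C7 carries a hydrogen. The four carbons C7, C2, C1 and C9 form a chain of two double bonds joined by a single bond. One end of that chain, C9, has the ring oxygen beside it. The other end, C7, has the ring carbonyl carbon beside it and the ester-bearing C2 as its neighbour in the chain.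

The alkyne `[CH:8]#[C:6]C(C)=O` has its triple bond at C8-C6. C8 is the terminal carbon and carries a hydrogen, and C6 carries the acetyl group.

Two bonds form, C7-C8 and C9-C6. C8-C6 drops to a double bond. C7-C2 and C1-C9 each drop to a single bond, and C2-C1 rises to a double bond. No bond breaks in this step as drawn.

The product `COC(=O)[C:2]1=[CH:1][C@@H:9]2OC(=O)[C@H:7]1[CH:8]=[C:6]2C(C)=O` is bicyclic, with C7 and C9 as its bridgeheads. Three bridges link them: the ring oxygen with the ring carbonyl carbon, the new alkene C2-C1 with the ester group on C2, and the new alkene C8-C6 with the acetyl group on C6. C7 now bears a hydrogen, the ring carbonyl carbon, C2 and C8, while C9 bears a hydrogen, the ring oxygen, C1 and C6.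

B3LYP-D3(BJ)/def2-SVP for energies, geometries and harmonic frequencies alike, ideal gases at 298.15 K and 1 atm each; in this class two molecules meet at the saddle point, and barriers count from the separated molecules. Added here are the changes in zero-point energy and thermal enthalpy and the entropy term, which is minus the temperature times the change in entropy. A correction of +13.4 kcal/mol leads from 12.8 kcal/mol in electronic energy to 26.2 kcal/mol in free energy. By itself the entropy term is +13.1 kcal/mol: two molecules that moved freely are one unit at the saddle point, and that motion is now vibration. Four in five of 157 counted reactions of the class show a correction from +12.4 kcal/mol to +14.8 kcal/mol, median +13.5 kcal/mol; here it lies inside that range. A margin of 1.3 kcal/mol around the electronic barrier plus 13.5 kcal/mol took in at least four in five of these reactions: keep it for a further reaction. 12.8 kcal/mol plus 13.5 kcal/mol makes 26.3 kcal/mol; computed: 26.2 kcal/mol; the gap, 0.1 kcal/mol, lies inside the margin.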